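In `C=CC[N:9]=[N+:4]=[N-:7].C[C:3]#[C:2]C(F)F>>C=CC[n:9]1[n:4][n:7][c:2](C(F)F)[c:3]1C` two bonds have to be made, N9-C3 and N7-C2, and both close the same ring. No bond is drawn as breaking outright: N9-N4, N4-N7 and C3-C2 all stay in the product as bonds of the new ring, while the triple bond of the alkyne and the chain of double bonds in the azide are gone. The azide `C=CC[N:9]=[N+:4]=[N-:7]` brings the three nitrogens N9, N4 and N7, and the alkyne `C[C:3]#[C:2]C(F)F` brings C3 and C2. At the transition state the reacting atoms form a ring of five atoms. The product ring, as drawn, also has five atoms, three nitrogens in a row and two carbons. C3 bears the methyl group and C2 the difluoromethyl group, so the new bond from N9 places the group on N9 next to the methyl-bearing ring carbon.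

All four members make these same two bonds from the same alkyne, and one position varies: the group on N9. Beside the allyl member the series holds the methoxymethyl member `COC[N:9]=[N+:4]=[N-:7]`, the ethyl member `CC[N:9]=[N+:4]=[N-:7]` and the vinyl member `C=C[N:9]=[N+:4]=[N-:7]`. In each of them the varied group stands on a reacting atom, at the end of the nitrogen chain that takes up C3, with N4 between it and N7. As drawn, three members attach a methylene carbon to N9: allyl, methoxymethyl and ethyl. Beyond that methylene, the allyl group continues to a carbon-carbon double bond, the methoxymethyl group to an oxygen and the ethyl group to a methyl carbon. In the vinyl member the carbon on N9 is itself part of a carbon-carbon double bond.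

What open questions does this leave? How high is the barrier to the ring of five atoms in each member, and which other quantity changes from member to member along with it?

Unless something else is named, an energy here is an electronic energy at ωB97M-V/def2-TZVP on geometries from B3LYP-D3(BJ)/def2-SVP in the gas phase, and a barrier is counted from the complex of the two partners. Set side by side, the barrier in electronic energy above the complex of the two partners at ωB97M-V/def2-TZVP//B3LYP-D3(BJ)/def2-SVP in the gas phase for the allyl member, 22.2 kcal/mol, and that for the methoxymethyl member, 23.2 kcal/mol, are about the same. For the other pair, the barrier in electronic energy above the complex of the two partners at ωB97M-V/def2-TZVP//B3LYP-D3(BJ)/def2-SVP in the gas phase for the ethyl member, 23.4 kcal/mol, and that for the vinyl member, 23.4 kcal/mol, are about the same. Over the whole set the calculation finds a range of 1.2 kcal/mol between the lowest and the highest value of the barrier in electronic energy above the complex of the two partners at ωB97M-V/def2-TZVP//B3LYP-D3(BJ)/def2-SVP in the gas phase in the series.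

The next quantity to place beside these barriers is the reaction energy. In rising order of the reaction energy in electronic energy between the minima at the two ends of the path at ωB97M-V/def2-TZVP//B3LYP-D3(BJ)/def2-SVP in the gas phase: the allyl member, -74.5 kcal/mol, and the ethyl member, -73.6 kcal/mol, about the same; the vinyl member, -71.0 kcal/mol, and the methoxymethyl member, -70.4 kcal/mol, about the same.

Then comes the transition state itself. How far have the two new bonds come there, and how evenly do they change? The bond orders are of Wiberg's kind, in the IAO basis, at B3LYP-D3(BJ)/def2-SVP. On this measure, the transition state is early in all four members. For the evenness of the change, the calculation has a synchronicity of 0.98 at the transition state of the allyl member and a synchronicity of 0.98 at the transition state of the ethyl member. Beside these stand a synchronicity of 0.97 at the transition state of the methoxymethyl member and a synchronicity of 0.92 at the transition state of the vinyl member.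

And the distance between N9 and C3 at these saddle points? The optimised structures have N9-C3 measuring 2.21 Å at the transition state of the ethyl member and N9-C3 measuring 2.21 Å at the transition state of the allyl member. The remaining pair shows N9-C3 measuring 2.22 Å at the transition state of the methoxymethyl member and N9-C3 measuring 2.25 Å at the transition state of the vinyl member.

Two members carry a carbon-carbon double bond in the varied group, and their two forming bonds can be read one at a time. In the allyl group one carbon stands between that double bond and N9. N9-C3 stands at 21% of its change in bond order at the transition state of the allyl member, and N7-C2 stands at 22% of its change in bond order. In the vinyl group the double bond stands directly on N9. N9-C3 stands at 19% of its change in bond order at the transition state of the vinyl member, and N7-C2 stands at 23% of its change in bond order. Read as a pair, N7-C2 and N9-C3 are about equally far along at the transition state of the vinyl member.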